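The bonds to make and break come straight from the drawing, `C[C:1]#[N+:5][C-:4](C)C.COC(=O)[C:3]#[N:7]>>COC(=O)[C:3]1=[N:7][C:4](C)(C)[N:5]=[C:1]1C`: C1-C3 and C4-N7 form, and nothing breaks outright. C3-N7 goes from a triple to a double bond, and so does C1-N5. As drawn, from left to right, this step is a 1,3-dipolar cycloaddition of a nitrile ylide to a cyano group. Partner A is `C[C:1]#[N+:5][C-:4](C)C`, which bears C1, C4 and N5, and partner B is `COC(=O)[C:3]#[N:7]`, which bears C3 and N7. As for the groups, C1 carries one methyl group, C4 carries two, and C3 carries the ester group. The product is a ring of five atoms.

That leaves three practical questions. Which partner supplies the electrons? How much of each new bond is in place at the transition state? How high is the climb, and where does the step end?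

Take the electrons first, and look for the close pairing of a filled orbital with an empty one. The gap from the HOMO of partner B to the LUMO of partner A at B3LYP-D3(BJ)/def2-SVP, 9.0 eV, is larger than the gap from the HOMO of partner A to the LUMO of partner B at B3LYP-D3(BJ)/def2-SVP, 2.8 eV. Now the charges: by bond order is meant the Wiberg bond order in the IAO basis, by charge the IAO charge, at B3LYP-D3(BJ)/def2-SVP. On partner A, the calculation has -0.08 e on C1 at the reactant end of the path and 0.02 e on C1 at the transition state. On partner B, the optimised structures carry -0.23 e on N7 at the reactant end of the path and -0.30 e on N7 at the transition state.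

Next comes the geometry of the saddle point. The structure has C1-C3 at 2.28 Å and C4-N7 at 2.45 Å, set against C1-C3 at 1.50 Å at the product end of the path and C4-N7 at 1.46 Å. How much bonding does that amount to? C1-C3 stands at 20% of its change in bond order at the transition state, and C4-N7 stands at 14% of its change in bond order. The old bonds show a C3-N7 bond order of 2.61 and an N5-C4 bond order of 1.49. The path runs in one stage, and this is an early transition state.

Now for the climb. Energies are given in electronic energy at PBE0-D3(BJ)/def2-SVP//B3LYP-D3(BJ)/def2-SVP in the gas phase and a barrier is counted from the complex of the two partners, unless something else is named. The calculation gives a barrier of 2.1 kcal/mol above the complex of the two partners, in electronic energy at PBE0-D3(BJ)/def2-SVP//B3LYP-D3(BJ)/def2-SVP in the gas phase. The step ends with a reaction energy that comes to -67.9 kcal/mol between the minima at the two ends of the path, in electronic energy at PBE0-D3(BJ)/def2-SVP//B3LYP-D3(BJ)/def2-SVP in the gas phase.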